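Student: How high is the boat barrier for this allyl vinyl ether, and how far have the two bonds come at the top?

Tutor: Let us begin as a forecaster did who saw only the drawings. On seeing the structures, the forecaster thought of a shift running through a cyclic array of the reacting atoms in a boat shape. The starting ether is `N#CC/[CH:5]=[CH:2]\[CH2:4][O:6][CH:7]=[CH2:8]` and the aldehyde it turns into is `N#CC[C@H:5]([CH2:8][CH:7]=[O:6])[CH:2]=[CH2:4]`. Reading the two drawings side by side, C8-C5 forms and O6-C4 breaks. C7-O6 rises to a double bond and so does C4-C2, whereas C8-C7 drops to a single bond and so does C2-C5. The cyanomethyl group stands on C5, cis across the allyl double bond.

For the barrier, the forecaster reasoned that a cis group on C5 would be placed awkwardly in a chair and would sit more comfortably in a boat. It reasoned that the usual penalty of the boat should therefore be partly offset. The forecaster judged the cyano group too remote to have much electronic say. The boat barrier was expected to lie somewhat above that of a typical chair. For the geometry, the forecaster pictured both bonds partly made and partly broken to like degrees. The forming bond was expected to be long, and the breaking bond was expected to be stretched only a little beyond its normal length. The forecaster thought that the boat would pull the forming bond somewhat tighter. The transition state was expected to be central.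

Now to the calculation, beginning with geometry. The reacting atoms form a ring of six atoms in a boat at the saddle point, which has a single imaginary frequency of 418i cm-1. The optimised structure has C8-C5 measuring 2.46 Å at the transition state, and this bond ends as C8-C5 measuring 1.54 Å at the product end of the path. On that distance, the blind forecast of 2.22 Å for C8-C5 at the transition state came out 0.24 Å too short. The carbon-oxygen bond starts as O6-C4 measuring 1.42 Å at the reactant end of the path, and the saddle point shows O6-C4 measuring 1.99 Å at the transition state. The forecast of 1.93 Å for O6-C4 came out 0.06 Å too short, which counts as a hit.

Next comes the question of how far each bond has changed. A word on definitions: the bond orders are of Wiberg's kind, in the IAO basis and the charges are IAO charges, at B3LYP-D3(BJ)/def2-SVP. The saddle point carries a bond order of 0.28 for C8-C5 at the transition state and a bond order of 0.38 for O6-C4. Expressed as progress, C8-C5 stands at 28% of its change in bond order, while O6-C4 stands at 60% of its change in bond order. The breaking bond has thus come further than the forming one, against the forecaster's picture of bonds made and broken to like degrees. On average the two forming and breaking bonds stand at 44% of their change in bond order. Concerning the position of the saddle point on the path, the blind forecast that the transition state would be central holds: the transition state is central.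

Last, the height of the climb. For the energies, the level is ωB97M-V/def2-TZVP//B3LYP-D3(BJ)/def2-SVP in the gas phase and the energies are given in electronic energy, unless something else is named; a barrier is counted from the minimum at the reactant end of the path. The step ends with a -17.7 kcal/mol reaction energy in electronic energy between the minima at the two ends of the path at ωB97M-V/def2-TZVP//B3LYP-D3(BJ)/def2-SVP in the gas phase. With the functional that supplied the geometry the calculation finds a 33.0 kcal/mol barrier in electronic energy above the minimum at the reactant end of the path at B3LYP-D3(BJ)/def2-SVP in the gas phase. The reference value is a 39.1 kcal/mol barrier in electronic energy above the minimum at the reactant end of the path at ωB97M-V/def2-TZVP//B3LYP-D3(BJ)/def2-SVP in the gas phase. As to the barrier, the blind forecast of 32.5 kcal/mol for the barrier in electronic energy above the minimum at the reactant end of the path at ωB97M-V/def2-TZVP//B3LYP-D3(BJ)/def2-SVP in the gas phase came out 6.6 kcal/mol too low.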